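`N#CC[S:8](=O)CC#N.C1CC1[C:3](=[O:1])[O:5][OH:4]`

Question: Follow the reaction of a sulfoxide with a peracid from the drawn structures along its path, and state where the transition state lies and how the bonds change.

Answer: Start with the sulfur partner. S8 carries one oxygen atom and two methylene groups, and each methylene group bears a cyano group. The other partner holds a cyclopropyl group, a ring of three carbon atoms. That ring is bonded to the carbonyl carbon C3, which has a double bond to O1 and a single bond to O5. O5 is joined to O4, and O4 carries H4. The step as drawn is `N#CC[S:8](=O)CC#N.C1CC1[C:3](=[O:1])[O:5][OH:4]>>N#CC[S:8](=O)(CC#N)=[O:4].C1CC1[C:3]([OH:1])=[O:5]`. The step drawn here, read from left to right, is an oxidation of a sulfoxide to a sulfone by a peracid. The barrier is computed for the neutral sulfoxide and the neutral peracid in the gas phase, so it gives no rate, and this step alone does not show how a sulfoxide compares with its sulfide.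

Reading across the arrow, O4 leaves O5 and ends up on S8: S8-O4 forms and O4-O5 breaks. H4 moves from O4 to O1: O4-H4 breaks and H4-O1 forms. Two bonds form and two break in the same step. On the carbon side, O5-C3 rises to a double bond and C3-O1 drops to a single bond, which gives the carboxylic acid group on the ring. Open at this stage are the place of the transition state on the path, its height and the sequence of the bond changes.

By bond order is meant the Wiberg bond order in the IAO basis. The setting, unless another is named: electronic energy, B3LYP-D3(BJ)/def2-SVP, the gas phase, with a barrier measured from the complex of the two partners. The atoms to watch along the path are O4 and H4, with S8 and O1 as their new partners. Once 3% of the stretch of the path in which the bonds change lies behind, the electronic energy at B3LYP-D3(BJ)/def2-SVP in the gas phase has come to 8.6 kcal/mol above the complex of the two partners; S8-O4 measures 2.40 Å (bond order 0.07), H4-O1 measures 1.68 Å (0.12), O4-H4 measures 1.00 Å (0.73), O4-O5 measures 1.44 Å (0.93).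

Where does the transition state lie? 50% of the stretch of the path in which the bonds change lies before the transition state. How high does it stand? The calculation gives a barrier of 22.2 kcal/mol in electronic energy above the complex of the two partners at B3LYP-D3(BJ)/def2-SVP in the gas phase. Beside it stands a barrier of 31.0 kcal/mol in electronic energy above the complex of the two partners at ωB97M-V/def2-TZVP//B3LYP-D3(BJ)/def2-SVP in the gas phase. How far have the bonds moved by that saddle point? The four forming and breaking bonds have made 32% of their change in bond order at the transition state, on average: by that measure (under 40% early, over 60% late) it is early; where it lies on the way, in per cent of the stretch, is another measure. How does O4-O5 stand there against S8-O4 and H4-O1? O4-O5 is further along than S8-O4 at the transition state, and at the transition state, O4-O5 is further along than H4-O1. And the two bonds to H4? H4-O1 and O4-H4 are about equally far along at the transition state.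

Do the bonds change together or one after the other? Along the path H4-O1 lags behind O4-O5, and along the path O4-H4 lags behind O4-O5. For the two bonds to H4, along the path H4-O1 and O4-H4 change together. The path has a single stage. The peroxide bond and the new sulfur-oxygen bond can be placed on the stretch: O4-O5 is half changed at 47% of the stretch of the path in which the bonds change, and S8-O4 is half changed at 62% of that stretch. The bonds to H4 have their own places: H4-O1 is half changed at 71% of that stretch, and O4-H4 is half changed at 72% of that stretch.

Turn again to S8, O4 and H4. Once 99% of the stretch of the path in which the bonds change lies behind, the electronic energy at B3LYP-D3(BJ)/def2-SVP in the gas phase has come to 20.0 kcal/mol below the complex of the two partners; S8-O4 measures 1.58 Å (bond order 1.06), H4-O1 measures 0.99 Å (0.72), O4-H4 measures 1.61 Å (0.14), O4-O5 measures 2.27 Å (0.03). The path goes on beyond the point at 99% of that stretch: the energy there is still 34.9 kcal/mol above the minimum at the product end of the path. The step has a reaction energy of -54.9 kcal/mol in electronic energy between the minima at the two ends of the path at B3LYP-D3(BJ)/def2-SVP in the gas phase. The def2-SVP basis is too small for the bonds of oxidised sulfur. This step's reaction energy is better taken from ωB97M-V/def2-TZVP, which on the same geometries gives -69.5 kcal/mol.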